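Exam question: how high is the barrier for opening the ring of `c1ccc(C2=N[C@H](c3ccncc3)C2)cc1` to the Z-imine and to the E-imine, and what sets the two transition states apart?

The molecule is drawn with a four-membered ring of three carbons and one nitrogen. In the labelled drawing `c1ccc([C:3]2=[N:8][C@H:1](c3ccncc3)[CH2:7]2)cc1`, C3 carries the phenyl group and a double bond to N8, C1 carries the pyridyl group and one hydrogen, and C7 is the methylene between C1 and C3. Around the ring the atoms run C3, N8, C1, C7.

Opening the ring needs four changes. C7-C1 breaks, C7-C3 rises to a double bond, N8-C1 rises to a double bond, and C3-N8 drops to a single bond. The result is an open chain in which N8 links C3, still bearing the phenyl group, to C1, still bearing the pyridyl group, and C7 is a methylene end on C3.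

Both paths make these changes, as `c1ccc([C:3]2=[N:8][C@H:1](c3ccncc3)[CH2:7]2)cc1>>c1ccc([C:3](/[N:8]=[CH:1]\c2ccncc2)=[CH2:7])cc1` and `c1ccc([C:3]2=[N:8][C@@H:1](c3ccncc3)[CH2:7]2)cc1>>c1ccc([C:3](/[N:8]=[CH:1]/c2ccncc2)=[CH2:7])cc1` show. The fork lies in the name of the imine: the Z-imine `[CH2:7]=[C:3](/[N:8]=[CH:1]\c1ccncc1)c1ccccc1` or the E-imine `[CH2:7]=[C:3](/[N:8]=[CH:1]/c1ccncc1)c1ccccc1`. The two products have the same atoms in the same sequence and differ in the arrangement about N8-C1. For the E-imine path the ring is drawn with the opposite configuration at C1, as `c1ccc(C2=N[C@@H](c3ccncc3)C2)cc1`. The rings drawn for the two paths are mirror images, and either enantiomer can take either path.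

Three questions are open. How high is the barrier on each path? What reaction energy goes with each product? And what differs between the two transition states?

Unless something else is named, an energy here is an electronic energy at ωB97M-V/def2-TZVP on geometries from B3LYP-D3(BJ)/def2-SVP in the gas phase, and a barrier is counted from the reactant at its lowest located minimum. The charges are IAO charges and the bond orders are of Wiberg's kind, in the IAO basis, at B3LYP-D3(BJ)/def2-SVP.

Each path runs through a transition state, and the first thing to ask of it is where it stands between ring and open chain. On that point, the transition state is central in both paths.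

Now the heights. From the Z-imine path to the E-imine path the barrier in electronic energy above the reactant at its lowest located minimum at ωB97M-V/def2-TZVP//B3LYP-D3(BJ)/def2-SVP in the gas phase goes down by 6.9 kcal/mol, from 39.4 kcal/mol to 32.5 kcal/mol. On that gap, the E-imine path is favoured over the Z-imine path, of the paths computed.

Next come the two open chains, measured against the ring. For these, the reaction energy in electronic energy between the separate, relaxed molecules of the two sides at ωB97M-V/def2-TZVP//B3LYP-D3(BJ)/def2-SVP in the gas phase on the Z-imine path, 3.1 kcal/mol, is higher than that on the E-imine path, -1.3 kcal/mol.

What separates the two transition states? C7-C1 is the one bond that breaks, and C7 is the carbon that becomes the methylene end. The two paths are about the same in the share of its change in bond order that C7-C1 has made and the charge on C7, all at the transition state.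

C1 is the other atom of that bond, the carbon with the pyridyl group. Here C1 shows a charge of 0.06 e on C1 at the Z-imine transition state, beside a charge of 0.04 e on C1 at the E-imine transition state.

For a second reading of the two barriers, the barrier in electronic energy above the reactant at its lowest located minimum at B3LYP-D3(BJ)/def2-SVP in the gas phase on the Z-imine path, 34.9 kcal/mol, is higher than that on the E-imine path, 28.2 kcal/mol.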